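Which bonds change in the step `C(NC(c1c(c(cc([c:7]1[O-:1])Br)C)OC)=O)[C@H]1N(CCC1)CC.[CH3:5][Br:9]>>Brc1cc(C)c(OC)c([c:7]1[O:1][CH3:5])C(NC[C@@H]1CCCN1CC)=O.[Br-:9]`, and what do its transition state and barrier look like?

O1-C5 has to form and C5-Br9 has to break. In kind, the step is a halide displacement at carbon by an aryloxide.

In the substrate, O1 carries the negative charge and sits on the ring carbon C7, whose two ring neighbours bear the amide group and a bromine atom. In the bromomethane, C5 carries three hydrogens and Br9. In the products, O1 is bonded to C5, giving a methoxy group on C7, and Br9 stands alone as bromide.

How long are the two reacting bonds on each side of the reaction? The bromomethane has C5-Br9 of length 1.96 Å at the path's start, and the product has O1-C5 at 1.44 Å in the path's last minimum. And between them? The optimised structure shows O1-C5 measuring 2.00 Å and C5-Br9 at 2.40 Å in the transition structure.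

What angle do the three atoms make around C5? The saddle point shows an angle O1-C5-Br9 of 174° in the transition state.

Next come the bond orders. In this answer, charges and Wiberg bond orders are from GFN2-xTB. The two reacting bonds have a bond order of 0.31 for O1-C5 in the transition structure and a bond order of 0.58 for C5-Br9. C7-O1 is drawn as a single bond on both sides of the reaction. For this bond the calculation yields a bond order of 1.29 for C7-O1.

Which partner gives charge to which? As for the charge, the substrate has given up charge at the transition state, and the bromomethane has taken up charge at the saddle point.

How high does the barrier lie? For the energy, the zero is the two partners' complex, with gas-phase electronic energy, except where stated. The structures and energies were obtained with OrbMol v2 (a neural network potential). The step comes out with a barrier of 15.6 kcal/mol. The barrier rests on one initial conformer. The potential was trained to match ωB97M-V in def2-TZVPD.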